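Look at the two molecules the way the forecaster did, with nothing but the drawings. The forecaster thought at once of an azide adding across a terminal alkene to close a ring. Here is the whole change with its labels: `N#CC[N:4]=[N+:8]=[N-:9].COC[CH:2]=[CH2:7]>>COC[C@H:2]1[N:4](CC#N)[N:8]=[N:9][CH2:7]1`. To fix the names, partner A is `N#CC[N:4]=[N+:8]=[N-:9]`, which bears N4, N8 and N9, and partner B is `[CH2:7]=[CH:2]COC`, which bears C2 and C7. Read the drawing with me. N4 carries the cyanomethyl group, N8 is the middle nitrogen, and N9 is the free end. On the other side, C2 carries the methoxymethyl group, and C7 is the methylene end. N4-C2 forms and N9-C7 forms, so the product holds a ring of five atoms.

What did the forecaster make of the two molecules? The forecaster reasoned that the cyano group pulls electron density out of the azide. It reasoned that this should make the azide a somewhat better acceptor. The forecaster judged that the ether oxygen would do little to the double bond, since a carbon stands between them. The forecaster concluded that neither molecule is strongly activated, so it expected the ordinary thermal barrier of this kind of addition. It thought the cyano group might take a touch off that value.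

And the two new bonds? The forecaster pictured one transition state in which both close, though unevenly. It argued that the free nitrogen end and the open methylene end should pair up readily. The forecaster expected the contact between the two substituted atoms to be the longer one, because it thought the groups on them would get in each other's way. As for the place of the transition state, the forecaster reasoned that the reaction would release energy over a moderate barrier. It also reasoned that both contacts would still stand well off their final lengths. The forecaster concluded from this that the transition state should be central.

Now turn to the calculation, geometry first. How many stages are there? In the calculation, the path has a single stage, and at the saddle point the reacting atoms form a ring of five atoms. Take the bond at the substituted carbon. The optimised structure shows an N4-C2 distance of 2.19 Å at the transition state, on the way to an N4-C2 distance of 1.47 Å at the product end of the path. The blind forecast of 2.32 Å for N4-C2 at the transition state was 0.13 Å too long, which counts as a hit. Then the bond at the methylene end. There you find an N9-C7 distance of 2.14 Å, and the path closes with an N9-C7 distance of 1.48 Å at the product end of the path. For this second contact, the blind forecast of 2.18 Å for N9-C7 at the transition state was 0.04 Å too long, which counts as a hit.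

How high is the climb? You need a convention before any energy means something: unless something else is named, an energy here is an electronic energy with zero-point energy at ωB97M-V/def2-TZVP on geometries from B3LYP-D3(BJ)/def2-SVP in the gas phase, and a barrier is counted from the separated molecules. It helps to see what the climb is made of, so begin with the geometry level. There, the 20.4 kcal/mol of electronic energy to distort partner A, the 7.2 kcal/mol of electronic energy to distort partner B and the electronic interaction energy of -21.0 kcal/mol between them add up to the barrier of 6.6 kcal/mol in electronic energy above the separated molecules at B3LYP-D3(BJ)/def2-SVP in the gas phase. Which molecule pays for bending? The electronic distortion energy of partner A at B3LYP-D3(BJ)/def2-SVP in the gas phase, 20.4 kcal/mol, is larger than that of partner B, 7.2 kcal/mol. At the level with the triple-zeta basis the computed result is a 15.2 kcal/mol barrier in electronic energy with zero-point energy above the separated molecules at ωB97M-V/def2-TZVP//B3LYP-D3(BJ)/def2-SVP in the gas phase. On that figure, the blind forecast of 20.0 kcal/mol for the barrier in electronic energy with zero-point energy above the separated molecules at ωB97M-V/def2-TZVP//B3LYP-D3(BJ)/def2-SVP in the gas phase was 4.8 kcal/mol too high. Beyond the saddle point the ring closure ends with a reaction energy of -32.1 kcal/mol in electronic energy with zero-point energy between the separate, relaxed molecules of the two sides at ωB97M-V/def2-TZVP//B3LYP-D3(BJ)/def2-SVP in the gas phase.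

One question is left: where along the way does the saddle point stand? Lengths alone are an awkward yardstick for that, so use bond orders. A word on terms: by bond order is meant the Wiberg bond order in the IAO basis, by charge the IAO charge, at B3LYP-D3(BJ)/def2-SVP. For the nitrogen that bears the cyanomethyl group, N4-C2 has covered 31% of the way to its product bond order at the transition state. At the other end of the azide, N9-C7 has covered 36% of the way to its product bond order. Over the pair, the two forming bonds have made 34% of their change in bond order on average. The bonds that were already there tell their part too: the saddle point has C2-C7 with a bond order of 1.57 and N8-N9 with a bond order of 2.11. Concerning its position on the path, the blind forecast that the transition state would be central does not hold: this is an early transition state.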